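`CC/[CH:2]=[N+:7](/C)[CH2-:8].CC[C:5]#[C:9]C`

What happens to the bonds when this ylide meets the alkyne, and how high is the climb?

Begin with the ring of five atoms in which the bonds change: C2, N7, C8, C9 and C5, in that order around the ring. Here is the reaction as drawn: `CC/[CH:2]=[N+:7](/C)[CH2-:8].CC[C:5]#[C:9]C>>CC[C@@H:2]1[N:7](C)[CH2:8][C:9](C)=[C:5]1CC`. The step drawn here, read from left to right, is a 1,3-dipolar cycloaddition of an azomethine ylide to an alkyne.

Read the structures one at a time. In `[CH2-:8]/[N+:7](C)=[CH:2]\CC` three atoms stand in a row. C2 carries an ethyl group and one hydrogen and is double-bonded to N7. N7 carries a methyl group and the positive charge, and it is single-bonded to C8, a methylene end with the negative charge. The alkyne `C[C:9]#[C:5]CC` holds the triple bond C5-C9, with an ethyl group on C5 and a methyl group on C9. The product `CCC1=C(C)CN(C)[C@H]1CC` is a five-membered ring of one nitrogen and four carbons, with no formal charge.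

Each end of the row, C2 and C8, takes one carbon of the alkyne. Two bonds form, C2-C5 and C8-C9. C2-N7 drops to a single bond. C5-C9, a triple bond on the left, is drawn double in the product. C5 keeps its ethyl group and C9 its methyl group, and the methyl group stays on N7. What remains open is how these changes run.

From here on, unless the sentence names something else, read every energy as electronic energy at B3LYP-D3(BJ)/def2-SVP in the gas phase and every barrier as measured from the complex of the two partners. Throughout, the bond orders are of Wiberg's kind, in the IAO basis.

Now take the carbons that have to meet, C2 with C5 and C8 with C9. In the calculation, at 1% of the stretch of the path in which the bonds change, the electronic energy at B3LYP-D3(BJ)/def2-SVP in the gas phase is 3.7 kcal/mol above the complex of the two partners, with C2-C5 at 2.78 Å (bond order 0.06), C8-C9 at 2.86 Å (0.06).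

How high is the climb from the complex? The calculation finds a barrier that comes to 6.7 kcal/mol above the complex of the two partners, in electronic energy at B3LYP-D3(BJ)/def2-SVP in the gas phase. Beside it stands a barrier that comes to 8.2 kcal/mol above the complex of the two partners, in electronic energy at ωB97M-V/def2-TZVP//B3LYP-D3(BJ)/def2-SVP in the gas phase.

Where on the path does that transition state lie? 30% of the stretch of the path in which the bonds change lies before the transition state.

How far have the two forming bonds come at that point? Early or late is judged here by the bond orders: on average the two forming bonds have come 20% of their way at the transition state (early under 40%, late over 60%), which makes it early; the place on the way, in per cent of the stretch, is a second measure.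

And does one of them lead there, C8-C9 or C2-C5? At the transition state, C8-C9 and C2-C5 are about equally far along.

Along the whole path, do they change together or one after the other? Along the path C8-C9 and C2-C5 change together.

At what place in the stretch does each reach the middle of its change? C2-C5 is half changed at 52% of the stretch of the path in which the bonds change, and C8-C9 is half changed at 51% of that stretch.

The path has a single stage.

Now go back to C2-C5 and C8-C9, the two new bonds of the ring. On the computed path, at 98% of the stretch of the path in which the bonds change, the electronic energy at B3LYP-D3(BJ)/def2-SVP in the gas phase is 54.9 kcal/mol below the complex of the two partners, with C2-C5 at 1.64 Å (bond order 0.93), C8-C9 at 1.58 Å (0.96).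

The path goes on beyond the point at 98% of that stretch: the energy there is still 18.2 kcal/mol above the minimum at the product end of the path. The computed step has a reaction energy of -73.1 kcal/mol between the minima at the two ends of the path, in electronic energy at B3LYP-D3(BJ)/def2-SVP in the gas phase.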